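Which molecule gives up electrons in `O=C1CC[N+:6](=[CH2:3])[N-:2]1.CC/[CH:9]=[N:1]/C>>CC[C@@H:9]1[N:2]2C(=O)CC[N:6]2[CH2:3][N:1]1C`, and which new bond forms first?

Begin with the frontier orbitals, once we have settled who is who: partner A is `[CH2:3]=[N+:6]1CCC(=O)[N-:2]1`, which bears N2, C3 and N6, and partner B is `CC/[CH:9]=[N:1]/C`, which bears N1 and C9. Partner A has the HOMO of partner A at -6.2 eV at B3LYP-D3(BJ)/def2-SVP and the LUMO of partner A at -1.7 eV at B3LYP-D3(BJ)/def2-SVP. Partner B has the HOMO of partner B at -6.7 eV at B3LYP-D3(BJ)/def2-SVP and the LUMO of partner B at 0.0 eV at B3LYP-D3(BJ)/def2-SVP. Pair each filled orbital with the empty orbital of the other molecule, and the gap from the HOMO of partner A to the LUMO of partner B at B3LYP-D3(BJ)/def2-SVP, 6.2 eV, is larger than the gap from the HOMO of partner B to the LUMO of partner A at B3LYP-D3(BJ)/def2-SVP, 5.0 eV.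

The step drawn here, read from left to right, is a 1,3-dipolar cycloaddition of an azomethine imine to an imine.

Now read the drawing. Partner A is built on a five-membered ring that holds a carbonyl group. In that ring, N6 carries a formal plus charge and a double bond to the methylene end C3, while N2 carries a formal minus charge and is bonded to the carbonyl carbon. In partner B, C9 carries an ethyl group and a double bond to N1, and N1 carries a methyl group. Two bonds form, C3-N1 and N2-C9, and a new ring closes through them. C3-N6 drops to a single bond, and N1-C9 drops to a single bond as well.

So the open questions are these. How far has each new bond come at the saddle point? Do the two bonds keep pace? Which way has charge moved? How high is the climb, and where does the step end?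

Take the geometry of the exo transition state. The optimised structure has C3-N1 at 1.93 Å and N2-C9 at 2.37 Å at the transition state. The bond orders are of Wiberg's kind, in the IAO basis and the charges are IAO charges, at B3LYP-D3(BJ)/def2-SVP. In those terms, the calculation has C3-N1 with a bond order of 0.46 at the transition state and N2-C9 with a bond order of 0.22. Of the two bonds that started out double, the structure shows C3-N6 with a bond order of 1.37 and N1-C9 with a bond order of 1.59.

How far has each new bond travelled? C3-N1 has made 44% of its change in bond order, and N2-C9 has made 22% of its change in bond order. That settles your second question: along the path C3-N1 changes before N2-C9. The path has a single stage, and this is an early transition state.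

Your other question concerns the electrons. Partner B has given up 0.09 e of charge at the transition state, and partner A has taken up 0.09 e of charge at the transition state.

Now the energies. Energies are given in electronic energy at ωB97M-V/def2-TZVP//B3LYP-D3(BJ)/def2-SVP in the gas phase and a barrier is counted from the complex of the two partners, unless something else is named. The climb comes out as a barrier of 12.6 kcal/mol in electronic energy above the complex of the two partners at ωB97M-V/def2-TZVP//B3LYP-D3(BJ)/def2-SVP in the gas phase.

What does bending each molecule into shape cost? The electronic distortion energy of partner A at B3LYP-D3(BJ)/def2-SVP in the gas phase, 14.1 kcal/mol, is larger than that of partner B, 6.6 kcal/mol.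

Where does the step end? The calculation places the product at a reaction energy of -28.0 kcal/mol in electronic energy between the minima at the two ends of the path at ωB97M-V/def2-TZVP//B3LYP-D3(BJ)/def2-SVP in the gas phase.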